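A: In `C/[N:5]=[C:6](\C)[O:2][c:4]1ccc(C=O)cc1`, N5 carries a methyl group and a double bond to C6. C6 bears a second methyl group and a single bond to O2. O2 links C6 to C4, a carbon of a benzene ring, and a formyl group sits para to C4.

B: And what has to change to reach `CC(=O)N(C)c1ccc(C=O)cc1`?

A: C4-N5 forms and C4-O2 breaks. The aryl group thereby moves from O2 to N5. C6-N5 drops to a single bond, and O2-C6 rises to a double bond, which gives the amide group.

B: How would one forecast the sequence of those two bonds at C4 from the structures alone?

A: The forecaster reasoned that the lone pair of N5 would attack C4. It reasoned that the para formyl group would stabilise negative charge gathering on the ring. The ring should then accept N5 before O2 has left, and C4-N5 was expected to change before C4-O2.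

B: Would that leave a mark on the shape of the path?

A: The forecaster inferred that this imbalance would give a path in two stages.

B: What would the whole move cost?

A: The forecaster thought that the ring would have to distort considerably. It reasoned that the formyl group would take a good part of that cost off.

B: And where would the transition state sit?

A: The forecaster argued that the amide product would be much more stable than the reactant. The transition state should therefore not be late. The distortion of the ring should keep it from being early, and the forecaster judged that it would be central.

B: Then let us walk the path from the reactant end. What are our conventions?

A: For the energies, unless something else is named, an energy here is an electronic energy at B3LYP-D3(BJ)/def2-SVP in the gas phase, and a barrier is counted from the minimum at the reactant end of the path. Charges are IAO charges and bond orders are Wiberg bond orders in the IAO basis.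

B: What is there to look at in the molecule?

A: Watch C4 and its two contacts, N5 and O2. On the climb, at 25% of the stretch of the path in which the bonds change the electronic energy at B3LYP-D3(BJ)/def2-SVP in the gas phase is 29.8 kcal/mol above the minimum at the reactant end of the path, with C4-N5 at 1.98 Å (bond order 0.25), C4-O2 at 1.49 Å (0.84).

B: Where does the transition state lie?

A: The transition state lies at 41% of the stretch of the path in which the bonds change. The blind forecast that the transition state would be central holds: judged by how far the bond changes have come, the transition state is central.

B: How high is it?

A: The saddle point carries a 36.2 kcal/mol barrier in electronic energy above the minimum at the reactant end of the path at B3LYP-D3(BJ)/def2-SVP in the gas phase. Beside it stands a 36.2 kcal/mol barrier in electronic energy above the minimum at the reactant end of the path at ωB97M-V/def2-TZVP//B3LYP-D3(BJ)/def2-SVP in the gas phase. The blind forecast of 36.0 kcal/mol for the barrier in electronic energy above the minimum at the reactant end of the path at B3LYP-D3(BJ)/def2-SVP in the gas phase came out 0.2 kcal/mol too low, which counts as a hit.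

B: And do the two bonds at C4 change together or one after the other?

A: For this pair, C4-N5 is half changed at 40% of the stretch of the path in which the bonds change, and C4-O2 is half changed at 49% of that stretch. The blind forecast that C4-N5 would change before C4-O2 along the path has the numbers leaning in its favour: they put C4-N5 ahead, though not by enough on every measure for a firm call.

B: What is there to see beyond the saddle point, toward the product end?

A: The same two contacts at C4 remain the thing to read. At 77% of the stretch of the path in which the bonds change the electronic energy at B3LYP-D3(BJ)/def2-SVP in the gas phase is 8.8 kcal/mol above the minimum at the reactant end of the path, with C4-N5 at 1.50 Å (bond order 0.93), C4-O2 at 2.10 Å (0.10).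

B: And the shape of the whole path, from end to end?

A: The blind forecast that the path would run in two stages does not hold: the path has a single stage.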